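Which bonds have to be made and broken when the ketene and the alkene in `C[C:5](C)=[C:3]=O.C1C[CH:8]=[CH:6]1>>C[C:5]1(C)[C:3](=O)[C@H:6]2CC[C@@H:8]12` combine?

The step drawn here, read from left to right, is a [2+2] cycloaddition of a ketene with an alkene to a cyclobutanone.

Two bonds have to be made: C5-C8 and C3-C6. None has to break outright. C5-C3 drops to a single bond, and C6-C8 drops to a single bond. Let us take the molecules in turn and read each one off its drawing.

The ketene, `C[C:5](C)=[C:3]=O`, is dimethylketene, a chain of C5, C3 and oxygen with two double bonds that meet at C3. C5 bears two methyl groups and no hydrogen. C3 has just two neighbours, C5 and the oxygen, and bears no hydrogen either. The alkene, `[CH:8]1=[CH:6]CC1`, is cyclobutene, a four-membered ring of carbon atoms. C6 and C8 are the two ends of its double bond, and each bears one hydrogen. The two remaining ring atoms are methylene groups, bonded to each other, one on C6 and one on C8.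

The labels give the pairing. C5, the carbon with the two methyl groups, is joined to C8, and C3, the carbon with the oxygen, is joined to C6.

The product, `C[C:5]1(C)[C:3](=O)[C@H:6]2CC[C@H:8]21`, has one new four-membered ring, with C5, C3, C6 and C8 in that order around it, and this ring shares the C6-C8 bond with the original four-membered ring. C3 is now a ketone carbon, with its double bond to oxygen, between C5 and C6. C5 now has four carbon neighbours, and C6 and C8 each bear their hydrogen at the ring fusion. C6 and C8 are the two stereocentres of the drawn product.

Both barriers count from the separated molecules, at B3LYP-D3(BJ)/def2-SVP in the gas phase, with geometries and harmonic frequencies of that level; in this class two molecules meet at the saddle point.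

The energy that vibrations keep at absolute zero, the zero-point energy, differs between starting point and saddle point: that difference is added.

This reaction's barrier: 26.0 kcal/mol in electronic energy, 27.0 kcal/mol with zero-point energy; the correction is +1.0 kcal/mol.

Four in five of 86 counted reactions of the class show a correction from +0.9 kcal/mol to +1.9 kcal/mol, median +1.4 kcal/mol.

Adding 1.4 kcal/mol to the electronic barrier of each of these reactions gave the one with zero-point energy to within 0.5 kcal/mol in at least four cases in five: the margin to keep.

26.0 kcal/mol plus 1.4 kcal/mol makes 27.4 kcal/mol; computed: 27.0 kcal/mol; the gap, 0.4 kcal/mol, lies inside the margin.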